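`CC/[C:7]([CH3:5])=[CH:2]/[CH:4]=[O:1]>>CC[C:7](=[CH2:5])/[CH:2]=[CH:4]\[OH:1]`

`CC(C)C/[C:7]([CH3:5])=[CH:2]/[CH:4]=[O:1]>>CC(C)C[C:7](=[CH2:5])/[CH:2]=[CH:4]\[OH:1]`

One class holds both reactions shown: taken from left to right as drawn, either one is a [1,5] sigmatropic shift of hydrogen from a methyl group, cis to the carbonyl group, to the oxygen of an enone or enal, giving a dienol.

Same in the ethyl member and the isobutyl member: the labelled chain O1, C4, C2, C7, C5, with H5 as the hydrogen that changes partner. Left-hand side of each: an enal, with its carbonyl group at C4 and O1, a double bond between C7 and C2, and a methyl group, C5, on C7, carrying H5. Right-hand side of each: a dienol, with a hydroxyl group at O1. New on the right: H5-O1 forms, and H5-C5 is gone. C5-C7 rises to a double bond, and so does C2-C4. C7-C2 drops to a single bond, and so does C4-O1. The one changed group is the alkyl group on C7: ethyl in the ethyl member, isobutyl in the isobutyl member. It stands on C7 on both sides, so it sits directly on an atom whose bonds change, C5-C7 and C7-C2.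

Both reaction energies are defined alike: the difference between the reactant and the product, each at its lowest located minimum, with the left-hand side subtracted; the structures of reactants and products were optimised once, at B3LYP-D3(BJ)/def2-SVP, and both levels use them; the reaction energies compared are electronic ones, for the gas phase; a difference of 1.0 kcal/mol or less is too close to call; above that, the lower reaction energy is the more negative or less positive one.

The ethyl member's reaction energy at B3LYP/def2-SVP amounts to 11.0 kcal/mol, the isobutyl member's to 12.4 kcal/mol; the two differ by 1.4 kcal/mol, with the ethyl member the lower.

At B3LYP-D3(BJ)/def2-SVP the ethyl member shows a reaction energy of 10.7 kcal/mol, the isobutyl member one of 12.0 kcal/mol: the ethyl member is lower in reaction energy by 1.3 kcal/mol.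

The difference, the isobutyl member's reaction energy less the ethyl member's, is itself a reaction energy: that of a formal exchange, the isobutyl member's reaction run forwards and the ethyl member's run backwards.

As the level changes, the ethyl member's reaction energy shifts by -0.3 kcal/mol, the isobutyl member's by -0.4 kcal/mol; that takes the difference from +1.4 kcal/mol to +1.3 kcal/mol: a change of 0.1 kcal/mol.

In this class, where 75 pairs of 67 reactions are counted, 0.4 kcal/mol is the median size of a difference's change, 0.4 kcal/mol that of a reaction energy's shift; in eight pairs out of ten the change is 1.0 kcal/mol or less; of 49 pairs with a lower member at B3LYP/def2-SVP, that member is still the lower at B3LYP-D3(BJ)/def2-SVP in 34, the other one in none, and the call is too close in 15; this pair is part of that count.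

If the pair is a new one of this class, the difference at B3LYP/def2-SVP serves as the estimate at B3LYP-D3(BJ)/def2-SVP, to within 1.0 kcal/mol eight times out of ten; in 34 of the 49 ranked pairs the lower member stays the same; here the difference is no steadier than a single reaction energy, whose median shift is 0.4 kcal/mol against 0.4 kcal/mol; the accuracy of either level is not what these counts test.

In this pair the difference changes by 0.1 kcal/mol, within the rule's 1.0 kcal/mol; the ethyl member stays the lower member, at B3LYP/def2-SVP and at B3LYP-D3(BJ)/def2-SVP.

How often such an estimate holds was counted on some computed cases of the class; for further cases it may hold less often.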